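In `Cl[C:3]([CH:2]=[C:6]=[O:9])=[O:1]` the ketene carbon C6 bears O9 and is bonded to C2, and C2 is bonded to C3, which carries chlorine and the carbonyl oxygen O1. In `C[C:4](c1ccc([N+](=O)[O-])cc1)=[O:10]` the carbonyl carbon C4 bears a methyl group and a para-nitrophenyl ring, and its oxygen is O10. The product is `C[C@:4]1(c2ccc([N+](=O)[O-])cc2)[O:1][C:3](Cl)=[CH:2][C:6](=[O:9])[O:10]1`. This product holds a six-membered ring.

The step drawn here, read from left to right, is a [4+2] cycloaddition of an alpha-oxoketene with a carbonyl compound to a 1,3-dioxin-4-one.

Two bonds form, O1-C4 and C6-O10. C3-C2 rises to a double bond, while O1-C3, C2-C6 and C4-O10 each drop to a single bond.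

From these structures the forecaster reasoned that C6 would be strongly electrophilic. The chlorine and the carbonyl on C3 should draw electron density out of the conjugated unit. The forecaster expected O10 to attack C6 with its lone pair, and it expected O1-C4 to form later and more weakly in the same transition state. The para-nitrophenyl group should drain electron density from O10 and slow that attack. The forecaster judged that the methyl and aryl groups would make the closure at C4 harder. These features should raise the barrier, but the forecaster reasoned that the electrophilic ketene would hold it down. For the reaction energy, the forecaster reasoned that turning the cumulene into two sigma bonds and an ester and enol ether framework would be favorable. It also expected the ketone to give up its conjugation with the aryl ring, and it expected the new acetal-like carbon C4 to exact a cost. The forecaster concluded that the step would release energy, though not a great deal of it.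

How high is the saddle point? Energies are given in electronic energy at ωB97M-V/def2-TZVP//B3LYP-D3(BJ)/def2-SVP in the gas phase, unless something else is named, and a barrier is counted from the separated molecules. On these terms the calculation finds a barrier of 4.9 kcal/mol in electronic energy above the separated molecules at ωB97M-V/def2-TZVP//B3LYP-D3(BJ)/def2-SVP in the gas phase. Concerning the height of the saddle point, the blind forecast of 13.0 kcal/mol for the barrier in electronic energy above the separated molecules at ωB97M-V/def2-TZVP//B3LYP-D3(BJ)/def2-SVP in the gas phase lies 8.1 kcal/mol over the calculated value.

Zero-point energy comes in next, with a barrier of 6.3 kcal/mol in electronic energy with zero-point energy above the separated molecules at ωB97M-V/def2-TZVP//B3LYP-D3(BJ)/def2-SVP in the gas phase. For the enthalpy, going from electronic energy to enthalpy at B3LYP-D3(BJ)/def2-SVP in the gas phase moves the barrier, counted from the separated molecules, by 0.9 kcal/mol, which counts as about the same. That kind of energy places the saddle point at a barrier of 5.8 kcal/mol in enthalpy above the separated molecules at ωB97M-V/def2-TZVP//B3LYP-D3(BJ)/def2-SVP in the gas phase. The move to free energy brings a further change: going from electronic energy to free energy (harmonic, 1 atm) at B3LYP-D3(BJ)/def2-SVP in the gas phase raises the barrier, counted from the separated molecules, by 15.0 kcal/mol. The computed value is a barrier of 19.8 kcal/mol in free energy (harmonic, 1 atm) above the separated molecules at ωB97M-V/def2-TZVP//B3LYP-D3(BJ)/def2-SVP in the gas phase. Another treatment of the low modes yields a barrier of 20.7 kcal/mol in free energy (low modes after Grimme, 1 atm) above the separated molecules at ωB97M-V/def2-TZVP//B3LYP-D3(BJ)/def2-SVP in the gas phase.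

The standard state of a free energy for dissolved species is the reference at which each molecule is counted, here a fixed molar concentration in place of a fixed gas pressure. On that footing the calculation reaches a barrier of 17.9 kcal/mol in free energy (harmonic, 1 M) above the separated molecules at ωB97M-V/def2-TZVP//B3LYP-D3(BJ)/def2-SVP in the gas phase. The other treatment of the low modes arrives at a barrier of 18.8 kcal/mol in free energy (low modes after Grimme, 1 M) above the separated molecules at ωB97M-V/def2-TZVP//B3LYP-D3(BJ)/def2-SVP in the gas phase.

The step closes with a reaction energy of -12.2 kcal/mol in electronic energy between the minima at the two ends of the path at ωB97M-V/def2-TZVP//B3LYP-D3(BJ)/def2-SVP in the gas phase. The same two minima also carry a reaction energy of -8.9 kcal/mol in electronic energy between the minima at the two ends of the path at B3LYP-D3(BJ)/def2-SVP in the gas phase. Another value is a reaction energy of -18.9 kcal/mol in electronic energy between the separate, relaxed molecules of the two sides at ωB97M-V/def2-TZVP//B3LYP-D3(BJ)/def2-SVP in the gas phase. The blind forecast of -14.0 kcal/mol for the reaction energy in electronic energy between the separate, relaxed molecules of the two sides at ωB97M-V/def2-TZVP//B3LYP-D3(BJ)/def2-SVP in the gas phase lies 4.9 kcal/mol over the calculated value.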